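The step as drawn is `[CH3:5][OH:6].C/[N:4]=[CH:7]/C1CC1>>[CH2:5]=[O:6].C[NH:4][CH2:7]C1CC1`. The step drawn here, read from left to right, is an uncatalysed transfer of two hydrogens from an alcohol to an imine. Two bonds have to form, H5-C7 and H6-N4, and two have to break, H5-C5 and O6-H6. The alcohol is methanol, `[CH3:5][OH:6]`: C5 carries three hydrogens, among them H5, and O6 carries H6. The imine is `C/[N:4]=[CH:7]/C1CC1`. Its N4 bears a methyl group, and its C7 bears one hydrogen and a cyclopropyl group, a three-membered carbon ring. H5 leaves C5 and passes to C7, and H6 leaves O6 and passes to N4. C5-O6 rises to a double bond, and C7-N4 drops to a single bond. The products are formaldehyde, `[CH2:5]=[O:6]`, and the amine `C[NH:4][CH2:7]C1CC1`, in which N4 carries the methyl group and the former H6, and C7 carries two hydrogens, the former H5 among them, and the cyclopropyl group. A solvent model enters by single points alone, on the geometries optimised in the gas phase; one level serves throughout, B3LYP-D3(BJ)/def2-SVP, and the energies are electronic; barriers are heights above the separated molecules. This step's barrier is 21.0 kcal/mol in the gas phase and 21.8 kcal/mol in a conductor-like polarizable continuum model of acetonitrile: the change of medium shifts the barrier by +0.8 kcal/mol. In the class as counted, 167 steps, the median shift of the barrier is +1.3 kcal/mol; eight of ten lie between +0.6 kcal/mol and +1.9 kcal/mol; this step is one of the counted; it lies within that span. Where a further step of this class comes in, add 1.3 kcal/mol to the value in the gas phase, and the result estimates that step's barrier in the conductor-like model of acetonitrile; the margin on that is 0.7 kcal/mol (so far does the span reach from its median); the margin is on the shift alone, not on how true the continuum model is; the margin of this class is larger than half of its median shift (0.7 kcal/mol against 1.3 kcal/mol): in eight of ten counted steps the barrier shifts the same way, by +0.6 kcal/mol at one end and +1.9 kcal/mol at the other. This step's barrier by the rule is 21.0 kcal/mol plus 1.3 kcal/mol, which is 22.3 kcal/mol; in the conductor-like model of acetonitrile the calculation finds 21.8 kcal/mol; the gap, 0.5 kcal/mol, lies inside the margin; without the 1.3 kcal/mol of the rule the gap is 0.8 kcal/mol. B3LYP-D3(BJ)/def2-SVP puts this step's gas-phase barrier too low: on the same geometries ωB97M-V/def2-TZVP gives 31.2 kcal/mol.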